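Start with what the drawing itself can vouch for: `O=[C:4]=[CH:2]c1cccs1.C(c1cccs1)=[C:1]=[O:5]>>O=[C:4]1[C@H:2](c2cccs2)/[C:1](=C\c2cccs2)[O:5]1`. C2 carries a hydrogen and a thienyl ring and is double-bonded to C4, which also holds a doubly bonded oxygen. C1 holds O5 by a double bond and is double-bonded to a carbon with a hydrogen and the other thienyl ring. As drawn, from left to right, this step is a [2+2] cycloaddition of two ketenes to a 4-alkylidene beta-lactone (the diketene type). C2-C1 forms and C4-O5 forms, while C2-C4 drops to a single bond and C1-O5 drops to a single bond. The drawn product holds a four-membered ring.

How high should the climb be, and how much should the step release? The forecaster reasoned that the thienyl rings would stabilise both starting molecules through conjugation. The two rings should stand in each other's way at the saddle point and add somewhat to the barrier. The forecaster argued that exchanging two pi bonds for two sigma bonds would release energy. The four-membered lactone should eat into that gain, and the conjugation lost at tetrahedral C2 should do the same.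

Before any figure, what exactly is being quoted? The level is ωB97M-V/def2-TZVP//B3LYP-D3(BJ)/def2-SVP in the gas phase and the energies are given in electronic energy, unless something else is named; a barrier is counted from the separated molecules. On that footing, the step has to pass a 17.6 kcal/mol barrier in electronic energy above the separated molecules at ωB97M-V/def2-TZVP//B3LYP-D3(BJ)/def2-SVP in the gas phase. The blind forecast of 27.0 kcal/mol for the barrier in electronic energy above the separated molecules at ωB97M-V/def2-TZVP//B3LYP-D3(BJ)/def2-SVP in the gas phase was 9.4 kcal/mol too high.

But is one figure enough? What happens once the nuclei are allowed their vibrations? Next comes an 18.8 kcal/mol barrier in electronic energy with zero-point energy above the separated molecules at ωB97M-V/def2-TZVP//B3LYP-D3(BJ)/def2-SVP in the gas phase. And with thermal energy included? The calculation then has an 18.3 kcal/mol barrier in enthalpy above the separated molecules at ωB97M-V/def2-TZVP//B3LYP-D3(BJ)/def2-SVP in the gas phase. Now the entropy term has to enter. That brings a 32.6 kcal/mol barrier in free energy (harmonic, 1 atm) above the separated molecules at ωB97M-V/def2-TZVP//B3LYP-D3(BJ)/def2-SVP in the gas phase. Which standard state is meant? Changing it brings a 30.7 kcal/mol barrier in free energy (harmonic, 1 M) above the separated molecules at ωB97M-V/def2-TZVP//B3LYP-D3(BJ)/def2-SVP in the gas phase.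

The harmonic picture of soft vibrations can also be questioned. The treatment of low modes after Grimme gives each vibration an entropy between that of a harmonic oscillator and that of a free rotor, closer to the rotor the softer the vibration, and leaves zero-point energy and enthalpy harmonic. Applied to this step, the treatment brings a 33.2 kcal/mol barrier in free energy (low modes after Grimme, 1 atm) above the separated molecules at ωB97M-V/def2-TZVP//B3LYP-D3(BJ)/def2-SVP in the gas phase. Its counterpart is a 31.3 kcal/mol barrier in free energy (low modes after Grimme, 1 M) above the separated molecules at ωB97M-V/def2-TZVP//B3LYP-D3(BJ)/def2-SVP in the gas phase.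

What do other levels give on the same geometries? With the saddle point and the minima on both sides kept as optimised at B3LYP-D3(BJ)/def2-SVP, the barrier in electronic energy above the separated molecules in the gas phase comes to 16.1 kcal/mol at B3LYP-D3(BJ)/def2-SVP, 18.7 kcal/mol at B3LYP-D3(BJ)/def2-TZVP, 15.9 kcal/mol at PBE0-D3(BJ)/def2-TZVP, 20.1 kcal/mol at ωB97X-D/def2-TZVP and 17.6 kcal/mol at ωB97M-V/def2-TZVP. Taken one at a time, in electronic energy in the gas phase, the change from B3LYP-D3(BJ)/def2-SVP to B3LYP-D3(BJ)/def2-TZVP//B3LYP-D3(BJ)/def2-SVP raises the barrier, counted from the separated molecules, by 2.7 kcal/mol. Next, in electronic energy in the gas phase, the change from B3LYP-D3(BJ)/def2-SVP to ωB97X-D/def2-TZVP//B3LYP-D3(BJ)/def2-SVP raises the barrier, counted from the separated molecules, by 4.1 kcal/mol. Finally, in electronic energy in the gas phase, the change from B3LYP-D3(BJ)/def2-SVP to PBE0-D3(BJ)/def2-TZVP//B3LYP-D3(BJ)/def2-SVP moves the barrier, counted from the separated molecules, by 0.1 kcal/mol, which counts as about the same.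

Where does the step lead? The calculation ends the path with a -23.5 kcal/mol reaction energy in electronic energy between the minima at the two ends of the path at ωB97M-V/def2-TZVP//B3LYP-D3(BJ)/def2-SVP in the gas phase. Its counterpart is a -21.1 kcal/mol reaction energy in electronic energy between the minima at the two ends of the path at B3LYP-D3(BJ)/def2-SVP in the gas phase. A third figure is a -31.4 kcal/mol reaction energy in electronic energy between the separate, relaxed molecules of the two sides at ωB97M-V/def2-TZVP//B3LYP-D3(BJ)/def2-SVP in the gas phase. The blind forecast of -18.0 kcal/mol for the reaction energy in electronic energy between the separate, relaxed molecules of the two sides at ωB97M-V/def2-TZVP//B3LYP-D3(BJ)/def2-SVP in the gas phase was 13.4 kcal/mol too high.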